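What barrier does this step have, where does it stand among steps of its kind, and what should I allow for on the next one?

Start with the drawing: `C=C[C:4]1([C:2]#N)[NH:3][CH:5]1N>>[H]/[N:3]=[C:4](/C=C)[CH:5](N)[C:2]#N`. The steps of one class all share one pattern of changing bonds between the same elements; in this step a carbon-carbon bond forms, a carbon-carbon bond breaks, a carbon-nitrogen bond breaks and a carbon-nitrogen single bond becomes a double bond; the members are steps that start from one molecule, taken from two public data sets and computed anew. The class takes in which changing bonds share an atom and leaves out all else in a structure; in size the members go up to 10 non-hydrogen atoms.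

Now read the groups off the reactant, `C=C[C:4]1([C:2]#N)[NH:3][CH:5]1N`. It is a ring of three atoms, C4, N3 and C5, in which N3 carries one hydrogen and bridges the two ring carbons. C4 carries no hydrogen: beyond the ring it bears a vinyl group and a cyano group, whose carbon is C2. Its ring neighbour C5 bears an amino group and one hydrogen.

Four bonds are involved. C4-C2 breaks and C5-C2 forms, which hands the cyano group from C4 to C5. C5-N3 breaks, and that opens the ring. C4-N3 rises to a double bond. At the saddle point the reacting atoms C2, C4, N3 and C5 form a ring of four atoms.

The product, `[H]/[N:3]=[C:4](/C=C)[CH:5](N)[C:2]#N`, is an open chain with a new carbon-nitrogen double bond: C4 now bears N3 and the vinyl group, N3 bears one hydrogen, and C5 bears the cyano group, the amino group and one hydrogen.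

Geometries from B3LYP-D3(BJ)/def2-SVP; on them electronic energies in the gas phase, barriers from the minimum at the reactant end of the path. At M06-2X/def2-TZVP this step's barrier is 60.3 kcal/mol, at ωB97M-V/def2-TZVP 57.7 kcal/mol: a move by -2.6 kcal/mol. The class's own record, 162 steps computed alike: a median move of -0.3 kcal/mol, eight of ten from -1.4 kcal/mol to +1.0 kcal/mol: this step lies under the lower end of that span. A small median move, -0.3 kcal/mol: the allowance is what to mind; the barrier at ωB97M-V/def2-TZVP of a next step computed alike is estimated by its barrier at M06-2X/def2-TZVP with the class's median added, give or take 1.3 kcal/mol: in the class itself that held for eight of ten or more of the steps. With nothing added this step's barriers at M06-2X/def2-TZVP and at ωB97M-V/def2-TZVP lie 2.6 kcal/mol apart; once the median is added the distance is 2.3 kcal/mol (the sum: 60.0 kcal/mol): outside the allowance. This step belongs to the 162 steps counted.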